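`C[CH2:4][OH:6].COC(=O)OC[C:9](C)=[O:8]`

The bonds to be made are H4-C9 and H6-O8, and the bonds to be broken are H4-C4 and O6-H6, with their carbons and oxygens labelled in `C[CH2:4][OH:6].COC(=O)OC[C:9](C)=[O:8]>>C[CH:4]=[O:6].COC(=O)OC[C@H:9](C)[OH:8]`. The step drawn here, read from left to right, is an uncatalysed transfer of two hydrogens from an alcohol to a carbonyl group. The alcohol is ethanol, `C[CH2:4][OH:6]`: C4 carries a methyl group, O6, H4 and one further hydrogen, and O6 carries H6. The carbonyl partner is the ketone `COC(=O)OC[C:9](C)=[O:8]`, in which C9 is double-bonded to O8 and carries a methyl group and a methylene group. That methylene carbon is bonded through oxygen to a methyl carbonate group. H4 passes from C4 to C9, and H6 passes from O6 to O8. C4-O6 rises to a double bond, and C9-O8 drops to a single bond. Ethanol becomes acetaldehyde, `C[CH:4]=[O:6]`, in which C4 bears a methyl group and one hydrogen. The ketone becomes the alcohol `COC(=O)OC[C@H:9](C)[OH:8]`, in which C9 bears four different substituents, namely the former H4, O8, the methyl group and the methylene group, and is drawn with one defined configuration. Nothing was optimised in a solvent model: the gas-phase geometries are kept, and the energy in such a model is computed on them as they are; the barriers told here are electronic energies, all at B3LYP-D3(BJ)/def2-SVP; each barrier stands above the separated molecules. In the gas phase this step's barrier is 20.1 kcal/mol; in a conductor-like polarizable continuum model of acetonitrile it is 22.4 kcal/mol: a change of +2.3 kcal/mol. Across the 249 steps counted in this class, eight of ten shifts lie from +1.7 kcal/mol to +3.0 kcal/mol, around a median of +2.4 kcal/mol; this step belongs to those counted and lies within that span. Where a further step of this class comes in, add 2.4 kcal/mol to the value in the gas phase, and the result estimates that step's barrier in the conductor-like model of acetonitrile, in most cases within 0.7 kcal/mol (so far does the span reach from its median); what the margin covers is the shift's spread among the counted steps, not a model's error. With this step's own numbers the rule reads 20.1 kcal/mol plus 2.4 kcal/mol, or 22.5 kcal/mol, beside 22.4 kcal/mol computed in the conductor-like model of acetonitrile, and that leaves 0.1 kcal/mol, inside the margin; with nothing added the gap would be 2.3 kcal/mol.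

How often such an estimate holds was counted on some computed cases of the class; for further cases it may hold less often.

On the same geometries the more reliable ωB97M-V/def2-TZVP gives this step a gas-phase barrier of 28.9 kcal/mol.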